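A: Start with the chain as drawn, `[H]/[N:7]=[CH:3]/[N:9]=[CH2:2]`. N7 is a terminal imine nitrogen carrying one hydrogen. It is doubly bonded to C3, which carries one hydrogen of its own. C3 is singly bonded to N9, and N9 is doubly bonded to the methylene carbon C2.

B: Four heavy atoms in a row, then, carbon and nitrogen alternating. Which ways can it go?

A: Two were followed. Path 1 joins the two ends of the chain: `[H]/[N:7]=[CH:3]/[N:9]=[CH2:2]>>[N:9]1=[CH:3][NH:7][CH2:2]1`. C2-N7 forms, and the product `C1=NCN1` is a four-membered ring that keeps one double bond.

B: And the double bonds along the way?

A: As drawn, C2-N9 drops to a single bond, C3-N9 rises to a double bond, and C3-N7 drops to a single bond. At the transition state the reacting atoms form a ring of four atoms.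

B: Path 2?

A: A hydrogen moves to the neighbouring atom: `[H]/N=[CH:3]/[N:9]=[CH2:2]>>[H]/N=[C-:3]/[NH+:9]=[CH2:2]`. C3-H3 breaks and N9-H3 forms. The product `[H]/N=[C-:3]/[NH+:9]=[CH2:2]` is drawn with a negative formal charge on C3 and a positive one on N9.

B: What would one say from the structures alone?

A: A forecaster who saw only the structures reasoned that the ring closure would have to twist the chain ends and build a small ring. It thought that the lone pair on N7 should attack the methylene carbon as a nucleophile, and that the product would carry no separated charges. For the hydrogen shift the forecaster pictured a tight three-centre arrangement that should overlap poorly. It reasoned that a charge-separated product would be costly in the gas phase, and that the transition state should inherit that cost. The forecaster expected that path 1 would have the lower barrier, and that a clear gap would separate the two barriers.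

B: Conventions before any energy, please.

A: Here barriers are counted from the minimum at the reactant end of the path; unless something else is named they are given in electronic energy, in the gas phase, at ωB97M-V/def2-TZVP//B3LYP-D3(BJ)/def2-SVP. On which barrier comes out below the other, the blind forecast that path 1 would have the lower barrier holds: the barrier in electronic energy above the minimum at the reactant end of the path at ωB97M-V/def2-TZVP//B3LYP-D3(BJ)/def2-SVP in the gas phase on path 1, 36.7 kcal/mol, is lower than that on path 2, 81.5 kcal/mol.

B: How wide is the separation?

A: The barrier in electronic energy above the minimum at the reactant end of the path at ωB97M-V/def2-TZVP//B3LYP-D3(BJ)/def2-SVP in the gas phase of path 2 lies 44.8 kcal/mol above that of path 1. The blind forecast of 30.0 kcal/mol for the gap by which path 1 would lie below the other, both barriers taken in electronic energy above the minimum at the reactant end of the path at ωB97M-V/def2-TZVP//B3LYP-D3(BJ)/def2-SVP in the gas phase, came out 14.8 kcal/mol too small.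

B: So the ranking of the two?

A: Path 1 is favoured over path 2, of the paths computed.

B: Now the saddle points themselves. Where does the closing bond stand?

A: The optimised structure has a C2-N7 distance of 1.99 Å at the transition state of path 1, and the transition state of path 1 is central.

B: And the migrating hydrogen?

A: It sits between its two partners, with lengths of 1.22 Å for N9-H3 and 1.46 Å for C3-H3 at the transition state of path 2. For what comes next, bond orders are Wiberg bond orders in the IAO basis, at B3LYP-D3(BJ)/def2-SVP. By that count on average the two forming and breaking bonds stand at 61% of their change in bond order at the transition state of path 2, and the transition state of path 2 is late.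

B: How evenly do C3-H3 and N9-H3 change?

A: The calculation finds a synchronicity of 0.94 at the transition state of path 2.

B: What about the two ends of each path?

A: For the products, the reaction energy in electronic energy between the minima at the two ends of the path at ωB97M-V/def2-TZVP//B3LYP-D3(BJ)/def2-SVP in the gas phase on path 1, 9.9 kcal/mol, is lower than that on path 2, 49.8 kcal/mol.

B: One more check: what do the barriers look like at the level of the geometries?

A: Path 1 comes to a 37.2 kcal/mol barrier in electronic energy above the minimum at the reactant end of the path at B3LYP-D3(BJ)/def2-SVP in the gas phase on path 1.

B: And the hydrogen shift?

A: Path 2 has a 75.1 kcal/mol barrier in electronic energy above the minimum at the reactant end of the path at B3LYP-D3(BJ)/def2-SVP in the gas phase on path 2.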